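`C[c:9]1[n:5][n:1][n:7](-c2ccccc2-c2ccccc2Cl)[n:4]1`

How can one saddle point have several barriers, and which number is the barrier for this step?

Start with the bonds: C9-N5 and N7-N1 are the two that break in `C[c:9]1[n:5][n:1][n:7](-c2ccccc2-c2ccccc2Cl)[n:4]1>>C[C:9]#[N+:4][N-:7]c1ccccc1-c1ccccc1Cl.[N:5]#[N:1]`. Read the left side slowly. The reactant is a ring of five atoms, four nitrogens and one carbon, with a methyl group on the carbon and a chlorobiphenyl group on one nitrogen. Cutting those two bonds takes N1 and N5 out of the ring as a pair, joined by a triple bond. The remainder is the open chain `C[C:9]#[N+:4][N-:7]c1ccccc1-c1ccccc1Cl`: C9 now has a triple bond to N4, which carries a positive formal charge, and N7, still holding the aryl group, carries a negative one.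

As drawn, from left to right, this step is a loss of dinitrogen from a 2-substituted tetrazole to a nitrile imine.

A barrier is one energy difference, between the saddle point and a starting energy. That leaves two open questions for you. From which starting energy is the height counted? And how far does the number move when the same structures are treated by another method?

We need a convention for the answers, and here the level is ωB97M-V/def2-TZVP//B3LYP-D3(BJ)/def2-SVP in the gas phase, energies are told in electronic energy and a barrier is measured from the reactant at its lowest located minimum, save where something else is named. On that footing the calculation finds a 44.8 kcal/mol barrier at ωB97M-V/def2-TZVP//B3LYP-D3(BJ)/def2-SVP in the gas phase, in electronic energy, above the reactant at its lowest located minimum.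

Now the starting point. The path has an end of its own on the reactant side, and counting from there brings a 44.8 kcal/mol barrier at ωB97M-V/def2-TZVP//B3LYP-D3(BJ)/def2-SVP in the gas phase, in electronic energy, above the minimum at the reactant end of the path.

Next, the method. One set of structures, the saddle point and the minima on both sides as optimised at B3LYP-D3(BJ)/def2-SVP, gives a barrier in electronic energy above the reactant at its lowest located minimum in the gas phase of 36.2 kcal/mol at B3LYP-D3(BJ)/def2-SVP, 35.6 kcal/mol at B3LYP-D3(BJ)/6-31G(d), 42.2 kcal/mol at M06-2X/6-311+G(d,p), 44.4 kcal/mol at PBE0-D3(BJ)/def2-SVP and 44.8 kcal/mol at ωB97M-V/def2-TZVP.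

Three of these can be set beside the method that made the geometries. The opening comparison concerns the same functional with another basis set: with B3LYP-D3(BJ)/def2-SVP as the reference, B3LYP-D3(BJ)/6-31G(d)//B3LYP-D3(BJ)/def2-SVP moves the barrier, counted from the reactant at its lowest located minimum, by no more than 0.6 kcal/mol, in electronic energy in the gas phase: the two values count as about the same. For the second comparison, with B3LYP-D3(BJ)/def2-SVP as the reference, M06-2X/6-311+G(d,p)//B3LYP-D3(BJ)/def2-SVP gives a barrier, counted from the reactant at its lowest located minimum, that is 6.0 kcal/mol higher, in electronic energy in the gas phase. For the third, with B3LYP-D3(BJ)/def2-SVP as the reference, PBE0-D3(BJ)/def2-SVP//B3LYP-D3(BJ)/def2-SVP gives a barrier, counted from the reactant at its lowest located minimum, that is 8.2 kcal/mol higher, in electronic energy in the gas phase.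

Finally, look at where the step leads. The step ends with a 19.0 kcal/mol reaction energy at ωB97M-V/def2-TZVP//B3LYP-D3(BJ)/def2-SVP in the gas phase, in electronic energy, between the minima at the two ends of the path. The path closes with a 15.9 kcal/mol reaction energy at B3LYP-D3(BJ)/def2-SVP in the gas phase, in electronic energy, between the minima at the two ends of the path.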